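`C[Si](C)(C)[C@@H:6]1[C:5](=O)[CH:9]=[C:4]1F`

Start with the four-membered ring as drawn. C6 is the saturated ring carbon, and it carries the trimethylsilyl group and one hydrogen. Its neighbours are the carbonyl carbon C5 and C4, which carries the fluorine. C9 is the ring carbon with a hydrogen; it sits between C5 and C4 and has a double bond to C4. The step as drawn is `C[Si](C)(C)[C@@H:6]1[C:5](=O)[CH:9]=[C:4]1F>>C[Si](C)(C)/[CH:6]=[C:4](\F)[CH:9]=[C:5]=O`. As drawn, from left to right, this step is an electrocyclic ring opening of a cyclobutenone to a vinylketene.

Read the two sides against each other and the changes are plain: C5-C6 breaks. C5-C9 rises to a double bond, C4-C6 rises to a double bond and C9-C4 drops to a single bond. The silyl group stays on C6 and the fluorine stays on C4.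

The forecaster reasoned that the ring would give up its tension gradually along the path. It argued that the single bond C5-C6 would have to be partly broken on the way to the new pi bonds. The silyl group and the fluorine should shift the barrier only slightly, with a small lowering against the unsubstituted ring. For the overall energy, the forecaster reasoned that opening the ring would be offset by turning a normal ketone carbonyl into a ketene. It argued that swapping a strong single bond for a conjugated pi system would cost energy as well. The forecaster expected these terms to nearly cancel. It also expected little help from the fluorine or from the silyl-bearing alkene. The open chain should then lie mildly uphill of the closed ring.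

Now the climb itself. The level is ωB97M-V/def2-TZVP//B3LYP-D3(BJ)/def2-SVP in the gas phase and the energies are given in electronic energy, unless something else is named; a barrier is counted from the reactant at its lowest located minimum. The calculation puts the saddle point at a barrier of 24.0 kcal/mol in electronic energy above the reactant at its lowest located minimum at ωB97M-V/def2-TZVP//B3LYP-D3(BJ)/def2-SVP in the gas phase. The blind forecast of 27.0 kcal/mol for the barrier in electronic energy above the reactant at its lowest located minimum at ωB97M-V/def2-TZVP//B3LYP-D3(BJ)/def2-SVP in the gas phase came out 3.0 kcal/mol too high.

There is a second place to start the count, the minimum where the path itself begins. From there the same saddle point carries a barrier of 23.9 kcal/mol in electronic energy above the minimum at the reactant end of the path at ωB97M-V/def2-TZVP//B3LYP-D3(BJ)/def2-SVP in the gas phase.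

Next the method changes while the geometries stay put. With the saddle point and the minima on both sides kept as optimised at B3LYP-D3(BJ)/def2-SVP, the barrier in electronic energy above the reactant at its lowest located minimum in the gas phase comes to 20.8 kcal/mol at B3LYP-D3(BJ)/def2-SVP, 19.1 kcal/mol at B3LYP-D3(BJ)/def2-TZVP, 24.9 kcal/mol at M06-2X/6-31G(d), 25.1 kcal/mol at ωB97X-D/6-311+G(d,p) and 24.0 kcal/mol at ωB97M-V/def2-TZVP. Taking the geometry's own method as the reference, going from B3LYP-D3(BJ)/def2-SVP to B3LYP-D3(BJ)/def2-TZVP//B3LYP-D3(BJ)/def2-SVP, in electronic energy in the gas phase, lowers the barrier, counted from the reactant at its lowest located minimum, by 1.7 kcal/mol. Going from B3LYP-D3(BJ)/def2-SVP to M06-2X/6-31G(d)//B3LYP-D3(BJ)/def2-SVP, in electronic energy in the gas phase, raises the barrier, counted from the reactant at its lowest located minimum, by 4.1 kcal/mol, and going from B3LYP-D3(BJ)/def2-SVP to ωB97X-D/6-311+G(d,p)//B3LYP-D3(BJ)/def2-SVP, in electronic energy in the gas phase, raises the barrier, counted from the reactant at its lowest located minimum, by 4.3 kcal/mol.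

The last variation is the surrounding medium. Going from the gas phase to a conductor-like polarizable continuum model of acetonitrile at B3LYP-D3(BJ)/def2-SVP, in electronic energy, raises the barrier, counted from the reactant at its lowest located minimum, by 1.6 kcal/mol, and going from the gas phase to the SMD (solvation model based on density) continuum model of acetonitrile at B3LYP-D3(BJ)/def2-SVP, in electronic energy, raises the barrier, counted from the reactant at its lowest located minimum, by 1.8 kcal/mol. Then comes the other solvent: going from the gas phase to a conductor-like polarizable continuum model of toluene at B3LYP-D3(BJ)/def2-SVP, in electronic energy, moves the barrier, counted from the reactant at its lowest located minimum, by 0.9 kcal/mol, which counts as about the same, while going from the gas phase to the SMD (solvation model based on density) continuum model of toluene at B3LYP-D3(BJ)/def2-SVP, in electronic energy, raises the barrier, counted from the reactant at its lowest located minimum, by 1.1 kcal/mol.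

That leaves where the step leads. The opening ends at a reaction energy of -3.8 kcal/mol in electronic energy between the separate, relaxed molecules of the two sides at ωB97M-V/def2-TZVP//B3LYP-D3(BJ)/def2-SVP in the gas phase. The blind forecast of 3.0 kcal/mol for the reaction energy in electronic energy between the separate, relaxed molecules of the two sides at ωB97M-V/def2-TZVP//B3LYP-D3(BJ)/def2-SVP in the gas phase came out 6.8 kcal/mol too high. The path shows a reaction energy of -2.1 kcal/mol in electronic energy between the minima at the two ends of the path at ωB97M-V/def2-TZVP//B3LYP-D3(BJ)/def2-SVP in the gas phase. The last figure is a reaction energy of -4.0 kcal/mol in electronic energy between the minima at the two ends of the path at B3LYP-D3(BJ)/def2-SVP in the gas phase.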